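`C=C/[C:2](c1cccc([N+](=O)[O-])c1)=[CH:1]\[CH:4]=[CH:6]/[CH3:3]`

In the reactant, C2 carries a vinyl group and a meta-nitrophenyl ring and is double-bonded to C1, while the far end of the chain is a methyl carbon, C3, attached to C6 and holding the hydrogen H3. The step as drawn, with labels, is `C=C/[C:2](c1cccc([N+](=O)[O-])c1)=[CH:1]\[CH:4]=[CH:6]/[CH3:3]>>C=C[C@@H:2](c1cccc([N+](=O)[O-])c1)/[CH:1]=[CH:4]\[CH:6]=[CH2:3]`. The H3-C3 bond breaks and the H3-C2 bond forms. C3-C6 and C4-C1 rise to double bonds, and C6-C4 and C1-C2 drop to single bonds. The step drawn here, read from left to right, is a [1,5]-sigmatropic hydrogen shift.

The forecaster reasoned that H3 would have to pass through a geometry with partial bonds to two carbons. It expected the chain to curl into a loop and to pay for that with lost conjugation. It expected the aryl and vinyl groups on C2 to give some extra delocalization and so to trim the barrier. The forecaster argued that the methyl terminus C3 would bring no such help and that the effect should stay limited. For the energy of the whole step, the forecaster reasoned that the reactant would enjoy an extended conjugated array joining the vinyl group, the two internal double bonds and the aryl ring. It expected the product to keep only a terminal diene, with the vinyl group and the ring cut off on the new saturated carbon C2. The forecaster concluded that the product should lie above the reactant.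

What follows is electronic energy at ωB97M-V/def2-TZVP on geometries from B3LYP-D3(BJ)/def2-SVP in the gas phase wherever nothing else is named, with each barrier counted from the reactant at its lowest located minimum. The calculation places the saddle point at a barrier of 42.2 kcal/mol in electronic energy above the reactant at its lowest located minimum at ωB97M-V/def2-TZVP//B3LYP-D3(BJ)/def2-SVP in the gas phase. As to the height of that saddle point, the blind forecast of 34.0 kcal/mol for the barrier in electronic energy above the reactant at its lowest located minimum at ωB97M-V/def2-TZVP//B3LYP-D3(BJ)/def2-SVP in the gas phase was 8.2 kcal/mol too low.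

The same geometries can be taken to other levels. With the saddle point and the minima on both sides kept as optimised at B3LYP-D3(BJ)/def2-SVP, the barrier in electronic energy above the reactant at its lowest located minimum in the gas phase comes to 40.6 kcal/mol at B3LYP-D3(BJ)/def2-SVP, 45.1 kcal/mol at B3LYP/6-31G(d), 42.3 kcal/mol at B3LYP-D3(BJ)/6-31G(d), 42.7 kcal/mol at ωB97X-D/def2-TZVP and 42.2 kcal/mol at ωB97M-V/def2-TZVP. Three comparisons start from the level of the geometries. In electronic energy in the gas phase, the change from B3LYP-D3(BJ)/def2-SVP to B3LYP/6-31G(d)//B3LYP-D3(BJ)/def2-SVP raises the barrier, counted from the reactant at its lowest located minimum, by 4.5 kcal/mol. In electronic energy in the gas phase, the change from B3LYP-D3(BJ)/def2-SVP to B3LYP-D3(BJ)/6-31G(d)//B3LYP-D3(BJ)/def2-SVP raises the barrier, counted from the reactant at its lowest located minimum, by 1.7 kcal/mol. In electronic energy in the gas phase, the change from B3LYP-D3(BJ)/def2-SVP to ωB97X-D/def2-TZVP//B3LYP-D3(BJ)/def2-SVP raises the barrier, counted from the reactant at its lowest located minimum, by 2.1 kcal/mol.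

Solvent comes last, with two continuum models for each of two solvents. Going from the gas phase to a conductor-like polarizable continuum model of acetonitrile at B3LYP-D3(BJ)/def2-SVP, in electronic energy, moves the barrier, counted from the reactant at its lowest located minimum, by 0.6 kcal/mol, which counts as about the same, and going from the gas phase to the SMD (solvation model based on density) continuum model of acetonitrile at B3LYP-D3(BJ)/def2-SVP, in electronic energy, moves the barrier, counted from the reactant at its lowest located minimum, by 0.8 kcal/mol, which counts as about the same. For the second solvent, going from the gas phase to a conductor-like polarizable continuum model of toluene at B3LYP-D3(BJ)/def2-SVP, in electronic energy, moves the barrier, counted from the reactant at its lowest located minimum, by 0.3 kcal/mol, which counts as about the same, and going from the gas phase to the SMD (solvation model based on density) continuum model of toluene at B3LYP-D3(BJ)/def2-SVP, in electronic energy, moves the barrier, counted from the reactant at its lowest located minimum, by 0.6 kcal/mol, which counts as about the same.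

The step leads to the product `[CH2:3]=[CH:6]/[CH:4]=[CH:1]\[C@@H:2](C=C)c1cccc([N+](=O)[O-])c1`, in which C2 bears the former H3, the vinyl group, the ring and the new diene chain. The path closes with a 4.7 kcal/mol reaction energy in electronic energy between the minima at the two ends of the path at ωB97M-V/def2-TZVP//B3LYP-D3(BJ)/def2-SVP in the gas phase. Beside it stands a 7.3 kcal/mol reaction energy in electronic energy between the minima at the two ends of the path at B3LYP-D3(BJ)/def2-SVP in the gas phase. A third figure is a 7.1 kcal/mol reaction energy in electronic energy between the separate, relaxed molecules of the two sides at ωB97M-V/def2-TZVP//B3LYP-D3(BJ)/def2-SVP in the gas phase. The blind forecast of 6.0 kcal/mol for the reaction energy in electronic energy between the separate, relaxed molecules of the two sides at ωB97M-V/def2-TZVP//B3LYP-D3(BJ)/def2-SVP in the gas phase was 1.1 kcal/mol too low, which counts as a hit.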